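How far along its path does the saddle point of this step lie, and where does that place the step among the others of its class?

At the reactant end of the path, before any bond has started to change, stand the two molecules on the left of this reaction: `CC(=O)[N-:6][N+:8](C)=[CH2:7].NC(=O)[CH:9]=[CH2:2]>>CC(=O)[N:6]1[N:8](C)[CH2:7][CH2:2][C@@H:9]1C(N)=O`. As drawn, from left to right, this step is a 1,3-dipolar cycloaddition of an azomethine imine to an alkene.

Take the azomethine imine. Its reacting chain runs from C7 through N8 to N6. C7 is a methylene end, joined to N8 by a double bond, and it bears only its two hydrogens. N8 carries the formal positive charge and a methyl group, so its three neighbours are C7, N6 and that methyl carbon. N6 carries the formal negative charge and an acetyl group, and it has no hydrogen. Next to N6 stands the acetyl carbonyl carbon, which holds an oxygen and a methyl group.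

Now the alkene. Its double bond lies between C2 and C9. C2 is a methylene end with two hydrogens and no other group. C9 bears one hydrogen and a primary amide group. Next to C9 stands the amide carbonyl carbon, which holds an oxygen and an amino group.

Two bonds form, and none breaks. C7-C2 forms, joining the two methylene ends. N6-C9 forms, joining the nitrogen that bears the acetyl group to the carbon that bears the amide group. C7-N8 drops to a single bond, and C2-C9 drops to a single bond. All four changes belong to the same step, and its transition state has the exo shape, with the amide carbonyl group s-cis to the reacting C2-C9 double bond.

The product holds a five-membered ring of two nitrogens and three carbons. Read round that ring, N6 is bonded to N8, N8 to C7, C7 to C2, C2 to C9, and C9 back to N6. The acetyl group stays on N6, the methyl group stays on N8, and the amide group stays on C9. Both nitrogens are neutral as drawn, C7 and C2 are now neighbouring methylene groups, and C9 is drawn as a defined stereocentre that keeps its one hydrogen.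

Energies are electronic, at B3LYP-D3(BJ)/def2-SVP in the gas phase, counted from the complex of the two partners; how far a bond has come means the share made of its change in Wiberg bond order between the path's two ends. The step has a barrier of 2.6 kcal/mol and a reaction energy of -50.7 kcal/mol. The saddle point has C7-C2 at 2.35 Å (bond order 0.27) and N6-C9 at 2.35 Å (bond order 0.20). The 120 steps of its class, computed alike, have a median of 31% for how far the two forming bonds have come at the saddle point, and eight of ten lie between 27% and 34%; here it is 23% on the mean: this step lies under the lower end of that span. These steps split at their median reaction energy, -37.5 kcal/mol: the more downhill half has its saddle points at a median of 31%, the other half at 32%: within a point of each other: in this class the two halves do not part; this step is of the more downhill half. Three classes computed alike, in the order of their median reaction energies, each with that median and with the median of how far the bonds have come at its saddle points: this step's class, 120 steps: -37.5 kcal/mol, 31%; a propargyl Claisen-type [3,3]-sigmatropic rearrangement to an allene, 120 steps: -24.9 kcal/mol, 38%; a Chugaev elimination, 42 steps: +2.6 kcal/mol, 45%. On a next step of this step's class allow for 4 points to either side of the class's median: eight of ten or more of its steps lie within that.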